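In `N#C[C:8]1=[CH:5][CH:1]=[CH:9]C1.C[C:2](c1ncco1)=[S:3]>>C[C@:2]1(c2ncco2)[C@@H:9]2C[C@@:8](C#N)([CH:5]=[CH:1]2)[S:3]1`, the bonds to make are C9-C2 and C8-S3. C2-S3 drops to a single bond, as do C5-C8 and C9-C1, while C1-C5 rises to a double bond. The diene is a five-membered ring in which a methylene group links its ends, C8 and C9, and C8 carries the cyano group. C2 carries a methyl group and the oxazole ring. The step drawn here, read from left to right, is a hetero-Diels-Alder reaction of a diene with a thiocarbonyl compound. At the transition state the reacting atoms form a ring of six atoms, and its shape is endo.

How high is the saddle point of this step, and how many numbers can be called its barrier? What follows is electronic energy at ωB97M-V/def2-TZVP on geometries from B3LYP-D3(BJ)/def2-SVP in the gas phase, with each barrier counted from the separated molecules, wherever nothing else is named. The calculation finds a barrier of 9.9 kcal/mol above the separated molecules, in electronic energy at ωB97M-V/def2-TZVP//B3LYP-D3(BJ)/def2-SVP in the gas phase.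

What happens to that number once zero-point energy enters? The step then has a barrier of 11.3 kcal/mol above the separated molecules, in electronic energy with zero-point energy at ωB97M-V/def2-TZVP//B3LYP-D3(BJ)/def2-SVP in the gas phase.

Where does enthalpy place the same saddle point? For this kind of energy, the step has a barrier of 10.7 kcal/mol above the separated molecules, in enthalpy at ωB97M-V/def2-TZVP//B3LYP-D3(BJ)/def2-SVP in the gas phase.

What is the barrier in free energy? That quantity is the difference between the saddle point and the starting molecules, at a given temperature and pressure, that enters a rate expression. With every mode treated harmonically, the step has a barrier of 25.1 kcal/mol above the separated molecules, in free energy (harmonic, 1 atm) at ωB97M-V/def2-TZVP//B3LYP-D3(BJ)/def2-SVP in the gas phase.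

How far does the treatment of the low modes move that figure? Under the other treatment, the step has a barrier of 25.7 kcal/mol above the separated molecules, in free energy (low modes after Grimme, 1 atm) at ωB97M-V/def2-TZVP//B3LYP-D3(BJ)/def2-SVP in the gas phase.

What remains is the standard state. On the molar standard state, the harmonic treatment gives a barrier of 23.2 kcal/mol above the separated molecules, in free energy (harmonic, 1 M) at ωB97M-V/def2-TZVP//B3LYP-D3(BJ)/def2-SVP in the gas phase. The treatment of the low modes, on that same standard state, gives a barrier of 23.8 kcal/mol above the separated molecules, in free energy (low modes after Grimme, 1 M) at ωB97M-V/def2-TZVP//B3LYP-D3(BJ)/def2-SVP in the gas phase.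

Where does the step lead? The path has a reaction energy of -7.8 kcal/mol between the minima at the two ends of the path, in electronic energy at B3LYP-D3(BJ)/def2-SVP in the gas phase. The step ends with a reaction energy of -16.3 kcal/mol between the minima at the two ends of the path, in electronic energy at ωB97M-V/def2-TZVP//B3LYP-D3(BJ)/def2-SVP in the gas phase.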